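`CC(=O)[N-:3]/[N+:2](C)=[N:1]/C(F)F.CO[C:5]#[CH:6]`

How does this azimine join the alkyne, which bonds change, and how high is its barrier?

Five atoms make up the ring of reacting atoms at the saddle point, N1, N2 and N3 of one molecule and C5 and C6 of the other, and the reaction as drawn carries those labels: `CC(=O)[N-:3]/[N+:2](C)=[N:1]/C(F)F.CO[C:5]#[CH:6]>>CO[C:5]1=[CH:6][N:1](C(F)F)[N:2](C)[N:3]1C(C)=O`. As drawn, from left to right, this step is a 1,3-dipolar cycloaddition of an azimine to an alkyne.

Let us take the two molecules one at a time. The azimine `CC(=O)[N-:3]/[N+:2](C)=[N:1]/C(F)F` is an open chain of three nitrogens. N3, at one end, carries an acetyl group and the formal negative charge, and a single bond joins it to N2. N2, in the middle, carries a methyl group and the formal positive charge. N1, at the other end, is joined to N2 by a double bond and carries a difluoromethyl group. The alkyne `[CH:6]#[C:5]OC` has a triple bond between C5 and C6. C5 carries a methoxy group, and C6 carries a hydrogen.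

Now the changes. Two bonds form, and they link the ends of the nitrogen chain to the ends of the alkyne. N1-C6 forms between the nitrogen with the difluoromethyl group and the carbon with the hydrogen. N3-C5 forms between the nitrogen with the acetyl group and the carbon with the methoxy group. The N1-N2 bond drops to a single bond. C6-C5, drawn as a triple bond in the alkyne, stands as a double bond in the product.

The product `CO[C:5]1=[CH:6][N:1](C(F)F)[N:2](C)[N:3]1C(C)=O` holds a new five-membered ring of three nitrogens and two carbons. It is neutral as drawn: N1, N2 and N3 each carry three single bonds, and the one double bond of the ring lies between C5 and C6.

B3LYP-D3(BJ)/def2-SVP for energies, geometries and harmonic frequencies alike, ideal gases at 298.15 K and 1 atm each; in this class two molecules meet at the saddle point, and barriers count from the separated molecules. From electronic to Gibbs free energy a barrier adds three changes: zero-point energy, thermal enthalpy, and entropy times minus the temperature. A correction of +14.4 kcal/mol leads from 6.3 kcal/mol in electronic energy to 20.7 kcal/mol in free energy. The entropy term alone comes to +14.0 kcal/mol: at the saddle point two molecules move as one unit, and free motion has turned into vibration. 338 reactions of the class are counted: their median correction is +13.7 kcal/mol, and four of five run from +12.1 kcal/mol to +14.7 kcal/mol; here it lies inside that range. For a further reaction of the class: its electronic barrier plus 13.7 kcal/mol, margin 1.6 kcal/mol: enough in at least four of five counted reactions. This reaction's own sum, 20.0 kcal/mol, misses the computed 20.7 kcal/mol by 0.7 kcal/mol: inside the margin. With the geometries unchanged, a better level, ωB97M-V/def2-TZVP, gives this step an electronic barrier of 14.3 kcal/mol.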